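Given `C[N+:2](=[CH2:5])[N-:1]C(=O)C(F)(F)F.c1ccc([C:3]#[CH:6])nc1>>C[N:2]1[CH2:5][CH:6]=[C:3](c2ccccn2)[N:1]1C(=O)C(F)(F)F`, the forecaster thought of a poor electronic match between the two molecules. The step drawn here, read from left to right, is a 1,3-dipolar cycloaddition of an azomethine imine to an alkyne. Partner A is `[CH2:5]=[N+:2](C)[N-:1]C(=O)C(F)(F)F`, which bears N1, N2 and C5, and partner B is `[CH:6]#[C:3]c1ccccn1`, which bears C3 and C6. In partner A the trifluoroacetyl group is bonded to N1, which bears the formal negative charge. N2 bears a methyl group and the formal positive charge, and it is doubly bonded to the methylene end C5. In partner B the triple bond joins C3 to the terminal carbon C6, and C3 carries the pyridyl ring. Two bonds form, C5-C6 and N1-C3. C5-N2 drops to a single bond, and C6-C3 drops from a triple to a double bond. The product holds a five-membered ring.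

The forecaster reasoned that the trifluoroacetyl group would pull electron density out of the nitrogen terminus and leave the dipole a weaker nucleophile. The pyridyl ring should likewise withdraw density from the alkyne, which would leave the dipolarophile somewhat electron-poor. The forecaster concluded that neither partner would act as a strong donor, and that the frontier-orbital match would be moderate. It also expected a distortion cost for bending the linear alkyne framework. The forecaster judged that these effects would raise the barrier counted from the complex of the two partners.

The forecaster mistakenly assumed that C5 would carry the nucleophilic character of the dipole once the acylated nitrogen was deactivated, though the nucleophilic end of an azomethine imine is the terminal nitrogen, N1. C6 should be the more electrophilic end of the alkyne, so, with C5 taken for the nucleophile, C5-C6 should form ahead of N1-C3. The forecaster expected the C5-C6 distance at the transition state to be the shorter of the two, and it thought that pressure between the trifluoroacetyl group and the pyridyl ring would stretch N1-C3 further. The forecaster pictured a central transition state, since both distances should still be long and the alkyne should be only partly bent.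

The first matter for the calculation is the saddle point that joins the two ends of the path. This structure has a single imaginary frequency of 385i cm-1. The path runs in one stage.

The forming bonds come next, beginning with the carbon-carbon contact. The optimised structure has a C5-C6 distance of 2.07 Å at the transition state, set against a C5-C6 distance of 1.51 Å at the product end of the path. The blind forecast of 2.22 Å for C5-C6 at the transition state proved 0.15 Å too long, which counts as a hit. The nitrogen-carbon contact shows an N1-C3 distance of 2.62 Å, set against an N1-C3 distance of 1.42 Å at the product end of the path. The blind forecast of 2.45 Å for N1-C3 at the transition state proved 0.17 Å too short.

Energy is the next matter. What follows is electronic energy at ωB97M-V/def2-TZVP on geometries from B3LYP-D3(BJ)/def2-SVP in the gas phase, with each barrier counted from the complex of the two partners, wherever nothing else is named. Across the whole step the calculation arrives at a -49.9 kcal/mol reaction energy between the minima at the two ends of the path, in electronic energy at ωB97M-V/def2-TZVP//B3LYP-D3(BJ)/def2-SVP in the gas phase. The cost of reaching the saddle point can be split between the partners and their interaction. The 14.4 kcal/mol of electronic energy to distort partner A, the 8.3 kcal/mol of electronic energy to distort partner B and the electronic interaction energy of -19.7 kcal/mol between them add up to the barrier of 3.0 kcal/mol in electronic energy above the separated molecules at B3LYP-D3(BJ)/def2-SVP in the gas phase. From the other starting point there stands a barrier that comes to 12.6 kcal/mol above the complex of the two partners, in electronic energy at B3LYP-D3(BJ)/def2-SVP in the gas phase. One caution: in a basis of this size each partner borrows the other's basis functions once the two are close, which lowers the complex and the transition state by a few kcal/mol against the separated molecules (basis-set superposition). The electronic distortion energy of partner A at B3LYP-D3(BJ)/def2-SVP in the gas phase, 14.4 kcal/mol, is larger than that of partner B, 8.3 kcal/mol. The climb itself remains to be stated. The series closes on a barrier that comes to 16.7 kcal/mol above the complex of the two partners, in electronic energy at ωB97M-V/def2-TZVP//B3LYP-D3(BJ)/def2-SVP in the gas phase. The blind forecast of 19.0 kcal/mol for the barrier in electronic energy above the complex of the two partners at ωB97M-V/def2-TZVP//B3LYP-D3(BJ)/def2-SVP in the gas phase proved 2.3 kcal/mol too high.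

For the electronic side of the saddle point, the charges are IAO charges and the bond orders are of Wiberg's kind, in the IAO basis, at B3LYP-D3(BJ)/def2-SVP. The forming bonds stand at C5-C6 with a bond order of 0.39 at the transition state and N1-C3 with a bond order of 0.14. The bonds already present in the partners stand at C5-N2 with a bond order of 1.40 and C6-C3 with a bond order of 2.48. Between the two molecules, partner A has taken up 0.04 e of charge at the transition state, and partner B has given up 0.04 e of charge at the transition state.

The motion across the saddle point can be divided between the two forming bonds. C5-C6 makes up 93% of the stretching of the two forming bonds in the imaginary mode, and N1-C3 makes up 7% of the stretching of the two forming bonds in the imaginary mode. At the transition state, N1-C3 is less advanced than C5-C6. The step carries a synchronicity of 0.51 at the transition state.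

The remaining question is how far each forming bond has come. C5-C6 has made 38% of its change in bond order at the transition state, and N1-C3 has made 13% of its change in bond order. The two forming bonds have made 26% of their change in bond order on average. The blind forecast that the transition state would be central does not hold: the transition state is early.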